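What the forecaster could see: the structures, the list of bonds that change, the level, the medium and the question asked. What it could not see: any number from the calculation. So start where it started.

The reactant is `Clc1ccc([C@@H:8]2[CH:4]=[CH:5][CH2:9][N:6]=[N:1]2)cc1`, a six-membered ring with two adjacent nitrogens joined by a double bond and with one carbon-carbon double bond. Going round the ring from the aryl end: C8, C4, C5, C9, N6, N1. C8 carries the chlorophenyl group and one hydrogen, and C9 is a methylene end. The products are `C=C/C=C/c1ccc(Cl)cc1` and `N#N`.

As drawn, from left to right, this step is a retro-Diels-Alder loss of dinitrogen from a 3,6-dihydropyridazine to a diene.

C8-N1 and C9-N6 break. C8-C4 and C5-C9 each rise to a double bond, C4-C5 drops to a single bond, and N6-N1 becomes the triple bond of dinitrogen. Three things are open from here: how high the saddle point stands, how long the two breaking bonds are there, and how far the whole change has gone.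

The forecaster reasoned that the two breaking bonds would differ. It reasoned that partial radical or positive character at C8 would spread into the aryl ring. The plain methylene at C9 would have no such support. The forecaster expected C8-N1 to be clearly longer than C9-N6 at the transition state. The forecaster argued that a leaving fragment gaining a full triple bond would make this step much easier than a carbon-only counterpart. The forecaster concluded that the transition state would be central, with the diene and the dinitrogen only partly formed. It judged that a strongly downhill profile would be no obstacle to that call.

Now the calculation, with the height of the saddle point to begin with. Energies are given in enthalpy at ωB97M-V/def2-TZVP//B3LYP-D3(BJ)/def2-SVP in the gas phase, unless something else is named, and a barrier is counted from the reactant at its lowest located minimum. With the saddle point and the minima on both sides kept as optimised at B3LYP-D3(BJ)/def2-SVP, the barrier in enthalpy above the reactant at its lowest located minimum in the gas phase comes to 4.3 kcal/mol at B3LYP-D3(BJ)/def2-SVP, 7.5 kcal/mol at M06-2X/6-31G(d), 6.5 kcal/mol at M06-2X/def2-TZVP, 5.9 kcal/mol at PBE0-D3(BJ)/def2-TZVP and 7.7 kcal/mol at ωB97M-V/def2-TZVP. The blind forecast of 31.0 kcal/mol for the barrier in enthalpy above the reactant at its lowest located minimum at ωB97M-V/def2-TZVP//B3LYP-D3(BJ)/def2-SVP in the gas phase lies 23.3 kcal/mol over the calculated value.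

The product side comes next. Overall the step carries a -43.2 kcal/mol reaction energy in enthalpy between the separate, relaxed molecules of the two sides at ωB97M-V/def2-TZVP//B3LYP-D3(BJ)/def2-SVP in the gas phase. The path has a single stage.

Two continuum models, kept here for reference. Going from the gas phase to the SMD (solvation model based on density) continuum model of acetonitrile at B3LYP-D3(BJ)/def2-SVP, in electronic energy, raises the barrier, counted from the reactant at its lowest located minimum, by 1.1 kcal/mol. Going from the gas phase to the SMD (solvation model based on density) continuum model of toluene at B3LYP-D3(BJ)/def2-SVP, in electronic energy, moves the barrier, counted from the reactant at its lowest located minimum, by 0.8 kcal/mol, which counts as about the same.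

Back to the geometry, one breaking bond at a time. The optimised structures have C8-N1 at 1.52 Å at the reactant end of the path and C8-N1 at 1.91 Å at the transition state. The forecast of 2.25 Å for C8-N1 is 0.34 Å longer than the calculated value. The other breaking bond appears as C9-N6 at 1.51 Å at the reactant end of the path and C9-N6 at 1.68 Å at the transition state. The forecast of 2.05 Å for C9-N6 is 0.37 Å longer than the calculated value.

One convention for what remains: by bond order is meant the Wiberg bond order in the IAO basis, by charge the IAO charge, at B3LYP-D3(BJ)/def2-SVP. The bond order of C9-N6 at the transition state, 0.71, is larger than that of C8-N1, 0.54. The carbon chain carries a bond order of 1.24 for C8-C4 at the transition state, a bond order of 1.19 for C5-C9 and a bond order of 1.64 for C4-C5. The nitrogen pair stands at a bond order of 2.30 for N6-N1.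

The two nitrogens also have charges worth writing down. One of them comes as N6 with a charge of -0.09 e at the reactant end of the path and N6 with a charge of -0.05 e at the transition state. Its neighbour comes as N1 with a charge of -0.10 e at the reactant end of the path and N1 with a charge of -0.08 e at the transition state.

Last question: how far along is the saddle point? C8-N1 stands at 42% of its change in bond order, and C9-N6 stands at 25% of its change in bond order. The two breaking bonds have made 34% of their change in bond order on average, with a synchronicity of 0.75 at the transition state. The blind forecast that the transition state would be central does not hold: this is an early transition state.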